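Note to self on this cycloaddition-type step. Groups at the reacting atoms, as drawn in `C/[N:8]=[CH:9]/C.N/[CH:4]=[CH:1]\O>>C[N:8]1[C@@H:4](N)[C@@H:1](O)[C@H:9]1C`: a methyl group on N8, a methyl group and one hydrogen on C9, an amino group and one hydrogen on C4, a hydroxyl group and one hydrogen on C1. The steps of one class all share one pattern of changing bonds between the same elements; in this step a carbon-carbon bond forms, a carbon-nitrogen bond forms, a carbon-carbon double bond becomes a single bond and a carbon-nitrogen double bond becomes a single bond; the members are steps that start from two molecules, taken from a public data set and computed anew. For the class it counts which bonds change and which of them share an atom, nothing else in the molecules; no member has more than 10 non-hydrogen atoms.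

The imine `C/[N:8]=[CH:9]/C` is an open chain of four non-hydrogen atoms, with its two methyl groups trans across the double bond C9-N8. The alkene `N/[CH:4]=[CH:1]\O` also has four non-hydrogen atoms, with the amino and hydroxyl groups cis across the double bond C1-C4. Two bonds form between the molecules: C9-C1 joins the imine carbon to the carbon with the hydroxyl group, and N8-C4 joins the imine nitrogen to the carbon with the amino group. In the same step, C1-C4 drops to a single bond and C9-N8 drops to a single bond. At the saddle point, the reacting atoms form a ring of four atoms. New in the product `C[N:8]1[C@@H:4](N)[C@@H:1](O)[C@H:9]1C` is a four-membered ring of one nitrogen and three carbons. N8 now bears three carbons, and C4, C1 and C9 are now stereocentres.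

Gas phase, electronic energies, barriers from the separated molecules; the geometries come from B3LYP-D3(BJ)/def2-SVP. Between B3LYP/def2-SVP and B3LYP-D3(BJ)/def2-SVP this step's barrier moves by -6.8 kcal/mol: from 59.7 kcal/mol to 52.9 kcal/mol. Its class, 85 steps computed alike, has a median of -7.2 kcal/mol for that change, with eight of ten from -8.4 kcal/mol to -5.9 kcal/mol: this step lies inside that span. For a next step computed alike expect the barrier at B3LYP-D3(BJ)/def2-SVP within 1.3 kcal/mol of its barrier at B3LYP/def2-SVP plus the class's median: of the steps counted, eight of ten or more bear that out. Taken as it is, this step's barrier at B3LYP/def2-SVP misses the one at B3LYP-D3(BJ)/def2-SVP by 6.8 kcal/mol; with the median added the sum reads 52.5 kcal/mol and misses by 0.4 kcal/mol: within the allowance. This step is one of the 85 steps counted.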